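Reading the groups off `O=[C:2]=[CH:6]F.C1C[CH:5]=[CH:3]O1>>O=[C:2]1[C@H:6](F)[C@H:5]2CCO[C@@H:3]12`: C6 bears a fluorine and a hydrogen, C2 bears the oxygen, C3 bears a hydrogen and the ring oxygen, and C5 bears a hydrogen and a ring methylene. As drawn, from left to right, this step is a [2+2] cycloaddition of a ketene with an alkene to a cyclobutanone. On the left stand fluoroketene, with C2 and C6 as its two cumulated carbons, and dihydrofuran, a five-membered ring with one oxygen, whose alkene carbons are C3 and C5. C6-C5 forms and C2-C3 forms: these are the two new bonds on the product side. C6-C2 drops to a single bond, and C3-C5 drops to a single bond. On the right stands one bicyclic ketone: the four-membered ring of C2, C6, C5 and C3 shares C3 and C5 with the five-membered ring, and the drawing gives a defined configuration at C3, C5 and C6. The comparison is of electronic energies in the gas phase; by reaction energy is meant the difference between the separate, relaxed molecules of the two sides; the two levels differ in how the energy is computed, not in the structures: the geometries are those of B3LYP-D3(BJ)/def2-SVP. At M06-2X/def2-TZVP this step's reaction energy is -34.9 kcal/mol; at ωB97M-V/def2-TZVP it is -37.2 kcal/mol: a shift of -2.3 kcal/mol. Over 85 counted steps of this class, the same change of level shifts the reaction energy by -2.9 kcal/mol in the median, by -3.6 kcal/mol to -2.5 kcal/mol in eight of ten; among those counted, this step lies over that span. As to a further step of the class, the class's rule gives that step's reaction energy at ωB97M-V/def2-TZVP as the one at M06-2X/def2-TZVP less 2.9 kcal/mol, give or take 0.7 kcal/mol (how far that span reaches from its median); the margin tells how well the one level can stand in for the other in this class, not how accurate either is. Worked on this step, -34.9 kcal/mol less 2.9 kcal/mol makes -37.8 kcal/mol; the calculation at ωB97M-V/def2-TZVP has -37.2 kcal/mol; the difference, 0.6 kcal/mol, is inside the margin; since the margin is the span's longer side, a step beyond the end nearer the median can still lie inside it.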